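Question: for the addition of `F[C]F` to `C#CC` giving `CC1=CC1(F)F`, follow the bond changes along the computed path and state where the transition state lies and how high it is.

Answer. Start with the structures as drawn, written with labels as `[F:7][C:5][F:3].C[C:6]#[CH:1]>>C[C:6]1=[CH:1][C@:5]1([F:7])[F:3]`. In `[F:7][C:5][F:3]` the carbon C5 carries two fluorine atoms, F7 and F3, and nothing else. In `C[C:6]#[CH:1]` the two carbons of the triple bond differ in what they bear. C6 holds a methyl group, and C1 holds a hydrogen atom. In the product `C[C:6]1=[CH:1][C@:5]1([F:7])[F:3]` the carbon C5 is joined to both of them, so a ring of three carbon atoms has closed. C5 keeps both fluorine atoms, the methyl group stays on C6 and the hydrogen stays on C1.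

From this the list of bond changes can be written down. C5-C1 forms. C5-C6 forms. The bond C1-C6, drawn triple in the alkyne, drops to a double bond in the ring. The two bonds from C5 to fluorine are drawn single on both sides of the equation.

The drawing leaves several things open. How long are C5-C1 and C5-C6 at given places along the path, and what bond orders do they have there? Where on the path does the transition state lie? Does the path have one stage or several? How high is the barrier?

Two conventions come in at this place. On bond orders, the bond orders are of Wiberg's kind, in the IAO basis. On energies, energies are given in electronic energy at B3LYP-D3(BJ)/def2-SVP in the gas phase, unless something else is named, and a barrier is counted from the complex of the two partners.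

As to the shape of the whole route, the path runs in one stage.

Now walk from the reactant end. The thing to look at on the way up is the pair of distances from C5 to the two alkyne carbons, the one with the methyl group and the one with the hydrogen. In the calculation, 25% into the stretch of the path in which the bonds change, the electronic energy at B3LYP-D3(BJ)/def2-SVP in the gas phase stands at 8.1 kcal/mol above the complex of the two partners; C5-C1 is 2.59 Å long (bond order 0.22), C5-C6 is 2.13 Å long (0.24).

The next thing to look for is the top of the profile. According to the computed path, the transition state comes at 38% of the stretch of the path in which the bonds change. Measured against the bonds themselves, judged by how far the bond changes have come, the transition state is early. The two new bonds each have a midpoint of their own: C5-C1 is half changed at 47% of the stretch of the path in which the bonds change, and C5-C6 is half changed at 41% of that stretch.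

How high is the top? The path's own profile yields a barrier in electronic energy above the complex of the two partners at B3LYP-D3(BJ)/def2-SVP in the gas phase that comes to 9.9 kcal/mol. A single-point energy on the same geometries gives a barrier in electronic energy above the complex of the two partners at ωB97M-V/def2-TZVP//B3LYP-D3(BJ)/def2-SVP in the gas phase that comes to 16.0 kcal/mol.

What remains is the product side of the top. There the same two distances from C5 are to be read again, along with the energy relative to the starting complex. On that side, 75% into the stretch of the path in which the bonds change, the electronic energy at B3LYP-D3(BJ)/def2-SVP in the gas phase stands at 5.0 kcal/mol below the complex of the two partners; C5-C1 is 2.08 Å long (bond order 0.70), C5-C6 is 1.45 Å long (1.02).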